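`O=[CH:8][O-:5].C[C@H:9](c1ccccc1)[Br:4]`

Two bonds carry this substitution: O5-C9 forms and C9-Br4 breaks. The partners are formate, `O=[CH:8][O-:5]`, and the benzylic bromide `C[C@H:9](c1ccccc1)[Br:4]`. O5 is the negatively charged oxygen of formate, and it is attached to the formyl carbon C8. C9 is the carbon that bears a methyl group, a phenyl ring, a hydrogen and the bromine Br4. The products are the formate ester `C[C@@H:9](c1ccccc1)[O:5][CH:8]=O` and free bromide, `[Br-]`. The stereo descriptor at C9 is drawn differently in the ester and in the bromide, so the oxygen ends up on the side of C9 opposite to the one the bromine leaves.

A secondary benzylic bromide is a substrate where a chemist asks how the substitution runs. Do the two bonds change hand in hand, or does one of them move while the other waits? Where on the path does the transition state lie? How high is the barrier?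

Some conventions come before any number. For everything that comes below, the level is B3LYP-D3(BJ)/ma-def2-SVP (with p functions on hydrogen) in a conductor-like polarizable continuum model of acetonitrile and the energies are given in electronic energy, unless something else is named; a barrier is counted from the complex of the two partners; the geometries were optimised in that medium too. For the bonds, by bond order is meant the Wiberg bond order in the IAO basis.

The walk starts at the reactant end, and the things to look at there are the distance from O5 to C9 and the state of the bond to bromine. In the computed path, 2% into the stretch of the path in which the bonds change, the electronic energy at B3LYP-D3(BJ)/ma-def2-SVP (with p functions on hydrogen) in a conductor-like polarizable continuum model of acetonitrile stands at 3.5 kcal/mol above the complex of the two partners; O5-C9 is 3.00 Å long (bond order 0.01), C9-Br4 is 2.20 Å long (0.77).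

Next comes the top of the hill. According to the calculation, the transition state lies at 46% of the stretch of the path in which the bonds change. The same two distances are worth a look close to that place: 50% into the stretch of the path in which the bonds change, the electronic energy at B3LYP-D3(BJ)/ma-def2-SVP (with p functions on hydrogen) in a conductor-like polarizable continuum model of acetonitrile stands at 9.3 kcal/mol above the complex of the two partners; O5-C9 is 2.39 Å long (bond order 0.17), C9-Br4 is 2.74 Å long (0.29).

Beyond the top, the question is what holds C9 on each side once the energy has turned. On the product side of the path, 77% into that stretch the energy stands at 3.1 kcal/mol; O5-C9 is 1.96 Å long (bond order 0.49), C9-Br4 is 3.02 Å long (0.07).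

That leaves the sequence of the two events. Each bond has a mark of its own on the path. For the bond to the leaving group, C9-Br4 reaches half of its change at 36% of the stretch of the path in which the bonds change. For the bond to the incoming oxygen, O5-C9 reaches half of its change at 73% of that stretch. The calculation's verdict on the sequence is that along the path C9-Br4 changes before O5-C9.

What does the whole passage cost? The path itself has a 9.4 kcal/mol barrier in electronic energy above the complex of the two partners at B3LYP-D3(BJ)/ma-def2-SVP (with p functions on hydrogen) in a conductor-like polarizable continuum model of acetonitrile. A second energy evaluation on the same geometries returns a 14.4 kcal/mol barrier in electronic energy above the complex of the two partners at ωB97M-V/def2-TZVP//B3LYP-D3(BJ)/ma-def2-SVP (with p functions on hydrogen) in a conductor-like polarizable continuum model of acetonitrile.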